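`O[CH2:7][NH:2][NH:6][N:9]=[O:3]`

Let us start with the bonds. C7-O3 forms and C7-N2 breaks; those two are what the drawing asks of us. Here is the reactant with its labels, `O[CH2:7][NH:2][NH:6][N:9]=[O:3]`, and here is where it has to go, `O[CH2:7][O:3]/[N:9]=[NH+:6]\[NH-:2]`.

We read the chain off the board. C7 is a methylene carbon that carries a hydroxyl group and is bonded to N2. Then the chain runs from N2 to N6, from N6 to N9, and N9 holds O3 by a double bond. In the product the methylene carbon, still with its hydroxyl group, sits on O3. N2 is left at the end of the chain with a formal negative charge, and N6 beside it carries a formal positive one. So the hydroxymethyl group moves from one end of the four-atom chain to the other, and the reacting atoms C7, N2, N6, N9 and O3 make a ring of five atoms at the transition state.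

What do we want to know? Does the carbon let go of nitrogen and take hold of oxygen in one motion, or is one of the two events the leader? Where on the path does the top of the hill lie? And how high is that hill?

Before we walk along the path we fix our conventions. On the energies, what follows is electronic energy at B3LYP-D3(BJ)/def2-SVP in the gas phase wherever nothing else is named, with each barrier counted from the minimum at the reactant end of the path. On the bonds, the bond orders are of Wiberg's kind, in the IAO basis.

Now we go to a point near the reactant end and look at C7 and its two partners, the nitrogen it holds and the oxygen across the ring. There the calculation finds the following situation: 23% into the stretch of the path in which the bonds change, the electronic energy at B3LYP-D3(BJ)/def2-SVP in the gas phase stands at 37.8 kcal/mol above the minimum at the reactant end of the path; C7-O3 is 2.40 Å long (bond order 0.05), C7-N2 is 1.96 Å long (0.68).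

Next we keep our eyes on the same two distances and move on toward the product end, to see what the carbon has on either side of it there. In the computed path, 76% into that stretch the energy stands at 56.6 kcal/mol; C7-O3 is 1.90 Å long (bond order 0.56), C7-N2 is 2.52 Å long (0.12).

That brings us to the question of sequence, which we asked at the start. As for the two bonds at C7, along the path C7-N2 changes before C7-O3.

Where does the summit stand between the points we have visited? On the computed path, the transition state comes at 61% of the stretch of the path in which the bonds change.

What remains is the height of the hill. For the shift of the hydroxymethyl group the path itself yields a barrier of 61.7 kcal/mol in electronic energy above the minimum at the reactant end of the path at B3LYP-D3(BJ)/def2-SVP in the gas phase. Energies recomputed on the same geometries come out as a barrier of 66.5 kcal/mol in electronic energy above the minimum at the reactant end of the path at ωB97M-V/def2-TZVP//B3LYP-D3(BJ)/def2-SVP in the gas phase.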